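`C[C:5](C(N)[C:6](O)=[O:4])([OH:1])[CH2:3]O>>C[C:5](C(N)[C:6](O)([OH:4])[CH2:3]O)=[O:1]` The reactant as drawn is an amino acid with a tertiary alcohol carbon that also carries a methyl group and a hydroxymethyl group; the product is a methyl ketone separated by the amine-bearing carbon from a carbon with two hydroxyl groups. Two bonds form, C3-C6 and O4-H1, and two bonds break, C5-C3 and O1-H1; the reacting atoms form a ring of six atoms at the transition state.

Atom by atom, the IAO charge, at B3LYP-D3(BJ)/def2-SVP, in e at the reactant end of the path, then at the transition state, then at the product end: C3 -0.05, -0.19, -0.06; C5 0.22, 0.36, 0.41; O1 -0.56, -0.39, -0.42; H1 0.34, 0.34, 0.34; O4 -0.47, -0.56, -0.56; C6 0.52, 0.42, 0.38. C3 is the methylene carbon of the hydroxymethyl group, which passes from the alcohol carbon to the carboxyl carbon, and at the transition state C3 is more negative than at the reactant end of the path, by 0.14 e, and than at the product end, by 0.13 e. O1 is the oxygen of the tertiary hydroxyl group and ends as the ketone oxygen; the calculation finds that among the named atoms O1 has become more positive by 0.17 e on the way to the transition state, more than any other.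

Bond by bond, the Wiberg order (IAO basis, at B3LYP-D3(BJ)/def2-SVP) at the reactant end of the path, the transition state, the product end: C3-C6 0.00, 0.44, 0.95; O4-H1 0.00, 0.27, 0.78; C5-C3 0.96, 0.25, 0.00; O1-H1 0.80, 0.59, 0.09; C5-O1 0.97, 1.39, 1.80; C6-O4 1.72, 1.30, 0.98. C5-C3 joins the alcohol carbon to the migrating methylene carbon, O1-H1 is the hydroxyl bond on that same alcohol carbon, and at the transition state C5-C3, which breaks, has gone through 74% of its change in bond order, the most among the bonds that form or break, and O1-H1, which breaks, through 30%, the least. H1 ends on O4, the carbonyl oxygen of the acid group, and in the mode that belongs to the single imaginary frequency of 670i cm-1 at the transition state, O4-H1 has the largest share of the stretching of the four forming and breaking bonds: 51%. Added up over the changing bonds that end at one atom, the Wiberg orders at the reactant end of the path, at the transition state and at the product end come to: C3 (C3-C6 and C5-C3): 0.96, 0.69, 0.95, lowest at the transition state; O1 (O1-H1 and C5-O1): 1.77, 1.98, 1.89, at the transition state neither lowest nor highest by as much as 0.10. Lowest at the transition state, by 0.10 or more against both ends, in 95, neither lowest nor highest by that much in 5, highest in 0: that is how the sum of the orders of an atom's changing bonds stands in every 100 named atoms, in the steps computed for this set as this one was, that have two or more such bonds and are more negative at the transition state than at either end of the path; C3 is among the 95 with the lowest sum at the transition state. For the migration of the hydroxymethyl group with the transfer of H1, the computed path has a barrier of 73.9 kcal/mol in electronic energy above the minimum at the reactant end of the path at ωB97M-V/def2-TZVP//B3LYP-D3(BJ)/def2-SVP in the gas phase.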